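Study notes, reactant end of the path: two partners, with no bond between them as drawn. The step to work through is `[CH2:5]=[NH+:9][CH2-:1].C[C:3](C)=[CH2:6]>>C[C:3]1(C)[CH2:1][NH:9][CH2:5][CH2:6]1`. As drawn, from left to right, this step is a 1,3-dipolar cycloaddition of an azomethine ylide to an alkene.

Read the left side atom by atom. In the ylide, N9 carries the positive charge and a hydrogen; it is double-bonded to the methylene carbon C5 and single-bonded to C1, which carries the negative charge. In the alkene, C3 bears two methyl groups and is double-bonded to the methylene carbon C6. On the right side both charges are gone, and a saturated five-membered ring stands there, with the two methyl groups on C3 and a hydrogen on N9. The ring runs C1, N9, C5, C6, C3 and back to C1. Two bonds form, C5-C6 and C1-C3, each reaching from one partner to the other. C5-N9 drops to a single bond, and C6-C3 drops to a single bond.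

Now the path itself. For the energies, unless something else is named, barriers are counted from the complex of the two partners and given in electronic energy, in the gas phase, at B3LYP-D3(BJ)/def2-SVP. For the bonds, the bond orders are of Wiberg's kind, in the IAO basis. The atoms to watch are C5 with C6 and C1 with C3. 2% into the stretch of the path in which the bonds change, the electronic energy at B3LYP-D3(BJ)/def2-SVP in the gas phase stands at 1.9 kcal/mol above the complex of the two partners; C5-C6 is 2.92 Å long (bond order 0.05), C1-C3 is 2.94 Å long (0.05).

The path runs in one stage. Where does the transition state lie? The transition state comes at 40% of the stretch of the path in which the bonds change. What do C5-C6 and C1-C3 look like there? 40% into the stretch of the path in which the bonds change, the electronic energy at B3LYP-D3(BJ)/def2-SVP in the gas phase stands at 5.4 kcal/mol above the complex of the two partners; C5-C6 is 2.49 Å long (bond order 0.26), C1-C3 is 2.47 Å long (0.24). The climb to the saddle point comes out as a barrier of 5.4 kcal/mol in electronic energy above the complex of the two partners at B3LYP-D3(BJ)/def2-SVP in the gas phase. Alongside it stands a barrier of 7.1 kcal/mol in electronic energy above the complex of the two partners at ωB97M-V/def2-TZVP//B3LYP-D3(BJ)/def2-SVP in the gas phase. How far have the bond changes come at that point? Judged by how far the bond changes have come at the transition state, 26% on average (under 40% early, over 60% late), the transition state is early; the per cent of the stretch says where it lies on the way, which is another measure.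

Now the two new bonds, C5-C6 and C1-C3, set against each other. Do they change together or one after the other? Along the path C5-C6 and C1-C3 change together. Which of them has come further at the transition state? C5-C6 and C1-C3 are about equally far along at the transition state. And by what point has each of them made half of its change? C5-C6 has made half of its change by 56% of the stretch of the path in which the bonds change, and C1-C3 has made half of its change by 57% of that stretch.

Now C5 with C6 and C1 with C3 once more, on the product side of the saddle point. 96% into the stretch of the path in which the bonds change, the electronic energy at B3LYP-D3(BJ)/def2-SVP in the gas phase stands at 45.2 kcal/mol below the complex of the two partners; C5-C6 is 1.75 Å long (bond order 0.93), C1-C3 is 1.75 Å long (0.89). From the point at 96% of that stretch the energy has 14.1 kcal/mol yet to fall to the minimum at the product end of the path. The step as drawn has a -59.3 kcal/mol reaction energy in electronic energy between the minima at the two ends of the path at B3LYP-D3(BJ)/def2-SVP in the gas phase.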